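`[NH:5]=[CH2:9].CC(C)[C:2](C)([OH:6])[CH2:7]N`

The alcohol carbon C2 carries a methyl group, an isopropyl group, the hydroxyl oxygen O6 with its hydrogen H6, and the methylene carbon C7. C7 in turn carries an amino group. The partner is the unsubstituted imine, with N5 doubly bonded to C9. The reaction as drawn is `[NH:5]=[CH2:9].CC(C)[C:2](C)([OH:6])[CH2:7]N>>N[CH2:7][CH2:9][NH2:5].CC(C)[C:2](C)=[O:6]`.

Which bonds are involved? Two bonds form, C7-C9 and N5-H6, and two break, C2-C7 and O6-H6. C2-O6 rises to a double bond, and C9-N5 drops to a single bond. The six atoms O6, H6, N5, C9, C7 and C2 make up the ring of the transition state.

What might one expect from these structures? The forecaster reasoned that a cyclic transfer in which a carbon-carbon bond breaks would be costly, even with a stable ketone as its result. It thought H6 would already point at N5 in the complex. The forecaster expected the hydrogen shift to be the shortest and easiest motion. From that it expected N5-H6 to develop ahead of the cleavage of C2-C7. The forecaster argued that C2-C7 would have to stretch substantially before the carbonyl gained double-bond character. It expected a late transition state, somewhat past the midpoint. One saddle point and no intermediate should appear, so the path should run in one stage.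

Two conventions come next. Barriers are counted from the complex of the two partners; unless something else is named they are given in electronic energy, in the gas phase, at B3LYP-D3(BJ)/def2-SVP. By bond order is meant the Wiberg bond order in the IAO basis.

Look now at N5-H6 and C2-C7. At 2% of the stretch of the path in which the bonds change the electronic energy at B3LYP-D3(BJ)/def2-SVP in the gas phase is 24.0 kcal/mol above the complex of the two partners, with C7-C9 at 2.71 Å (bond order 0.02), N5-H6 at 1.66 Å (0.15), C2-C7 at 1.70 Å (0.92), O6-H6 at 0.98 Å (0.73).

Where does the transition state lie? The transition state lies at 41% of the stretch of the path in which the bonds change. The blind forecast that the transition state would be late does not hold: judged by how far the bond changes have come, the transition state is central.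

How high is that saddle point? The calculation finds a barrier in electronic energy above the complex of the two partners at B3LYP-D3(BJ)/def2-SVP in the gas phase that comes to 60.9 kcal/mol. Beside it stands a barrier in electronic energy above the complex of the two partners at ωB97M-V/def2-TZVP//B3LYP-D3(BJ)/def2-SVP in the gas phase that comes to 71.8 kcal/mol. The blind forecast of 35.0 kcal/mol for the barrier in electronic energy above the complex of the two partners at B3LYP-D3(BJ)/def2-SVP in the gas phase came out 25.9 kcal/mol too low.

Do the bonds change together or one after the other? Along the path N5-H6 changes before C7-C9, and along the path O6-H6 changes before C7-C9. Now the pair N5-H6 and C2-C7. The blind forecast that N5-H6 would change before C2-C7 along the path stays open: the calculation does not settle it. The forecast that the path would run in one stage holds: along the path the bonds change in one stage.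

Past the saddle point, the atoms to watch are C7 and C9, and H6 between O6 and N5. At 50% of the stretch of the path in which the bonds change the electronic energy at B3LYP-D3(BJ)/def2-SVP in the gas phase is 57.9 kcal/mol above the complex of the two partners, with C7-C9 at 2.38 Å (bond order 0.42), N5-H6 at 1.07 Å (0.73), C2-C7 at 2.31 Å (0.29), O6-H6 at 1.52 Å (0.17).

At 50% of that stretch the path is not yet at its end: the energy there lies 73.9 kcal/mol above the minimum at the product end of the path. The step has a reaction energy of -16.0 kcal/mol in electronic energy between the minima at the two ends of the path at B3LYP-D3(BJ)/def2-SVP in the gas phase.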